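On seeing `C[C:3](=[C:5]=N)[CH:7]=[C:8](C)C` and the bicyclic imine `[H]/N=[C:5]1\[CH:7]2[C:8](C)(C)[C:3]12C` side by side, the forecaster thought of a chain that closes on itself. The drawn structures show what must happen. C3 is already joined to C5 and to C7, and C7 is already joined to C8. The bonds C3-C8 and C7-C5 form, and the four carbons become two fused three-membered rings that share C3-C7, with the imine nitrogen outside the rings on C5. C3 carries one methyl group and C8 carries two.

The forecaster reasoned that a product built of two fused small rings should cost energy to make. From this it expected a saddle point on the product side of the path, with both new contacts already drawn in. The forecaster pictured C5 as the electrophilic carbon of the cumulated unit and C7 as the nucleophilic end of the alkene. Bonding from C7 would leave developing positive character on C8, and the forecaster argued that the two methyl groups there should stabilise it. It therefore expected the contact between C7 and C5 to be a partial bond at the saddle point, and it expected the contact between C3 and C8 to remain the more open of the two. The forecaster thought that the methyl groups on C3 and C8 would add to the climb as these carbons pyramidalise. It also assumed that orbital symmetry would work against such a closure, and that the orthogonal orbitals of the cumulated unit would give only some relief. On both counts the barrier was expected to be high.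

The geometry of the saddle point comes next, and it is identified by a single imaginary frequency of 222i cm-1. In the optimised structure the ring-closing contact at the dimethyl-bearing carbon shows a C3-C8 distance of 2.23 Å at the transition state. The forecast of 2.25 Å for C3-C8 was 0.02 Å too long, which counts as a hit. The other contact, at the imine carbon, has a C7-C5 distance of 1.56 Å, to be set beside a C7-C5 distance of 1.46 Å at the product end of the path. For this bond, the blind forecast of 1.95 Å for C7-C5 at the transition state was 0.39 Å too long.

How far each bond has come is a question of bond orders; by bond order is meant the Wiberg bond order in the IAO basis, by charge the IAO charge. The computed values are a C3-C8 bond order of 0.39 at the transition state and a C7-C5 bond order of 0.81. In terms of progress, C3-C8 stands at 40% of its change in bond order, and C7-C5 stands at 78% of its change in bond order. On average the two forming bonds stand at 59% of their change in bond order. As to where the saddle point lies along the path, the blind forecast that the transition state would be late does not hold: the saddle point is central.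

The motion across the saddle point can be divided between the two contacts: C3-C8 makes up 87% of the stretching of the two forming bonds in the imaginary mode. Along the path the bonds change in one stage.

What remains is the height of the climb. For this, energies are given in electronic energy at B3LYP-D3(BJ)/def2-SVP in the gas phase, unless something else is named, and a barrier is counted from the minimum at the reactant end of the path. Between the two minima the calculation finds a reaction energy in electronic energy between the minima at the two ends of the path at B3LYP-D3(BJ)/def2-SVP in the gas phase that comes to 20.9 kcal/mol. The saddle point itself corresponds to a barrier of 59.7 kcal/mol in electronic energy above the minimum at the reactant end of the path at B3LYP-D3(BJ)/def2-SVP in the gas phase. The blind forecast of 45.0 kcal/mol for the barrier in electronic energy above the minimum at the reactant end of the path at B3LYP-D3(BJ)/def2-SVP in the gas phase was 14.7 kcal/mol too low.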